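The bonds to make and break are all in the drawing `C[S@@:4](=[O:9])[CH2:8][CH:5](C1CC1)C1CC1>>C[S:4][OH:9].C1CC1[C:5](C1CC1)=[CH2:8]`: H5-O9 forms, H5-C5 breaks and C8-S4 breaks. The step drawn here, read from left to right, is a sulfoxide syn elimination.

Reading the left side, S4 carries a methyl group, O9 and the methylene carbon C8. C5 is bonded to C8 and holds H5 and two cyclopropyl rings. So O9 picks up H5 from C5, S4 leaves C8, S4-O9 drops to a single bond, and C5-C8 rises to a double bond. The two cyclopropyl rings stay on C5 and end up in the alkene `[CH2:8]=[C:5](C1CC1)C1CC1`, while the sulfur leaves as `C[S:4][OH:9]`, with its methyl group, O9 and H5.

That much I can read from the drawing. What I want from a calculation is a price for this change, and I want to see how that price depends on the level I read it at. The saddle point and the minima on both sides were optimised at B3LYP-D3(BJ)/def2-SVP, and every other level here is a single point on those structures. How high is the barrier at the level of the geometry? What is the reaction energy? How far does each number differ at another level?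

What follows is electronic energy at B3LYP-D3(BJ)/def2-SVP in the gas phase, with each barrier counted from the reactant at its lowest located minimum, wherever nothing else is named. The calculation gives a barrier of 24.9 kcal/mol above the reactant at its lowest located minimum, in electronic energy at B3LYP-D3(BJ)/def2-SVP in the gas phase. The step as a whole carries a reaction energy that comes to 11.9 kcal/mol between the separate, relaxed molecules of the two sides, in electronic energy at B3LYP-D3(BJ)/def2-SVP in the gas phase.

What does the barrier come to with a different basis set on those structures? Here the step has a barrier of 28.4 kcal/mol above the reactant at its lowest located minimum, in electronic energy at B3LYP-D3(BJ)/6-31G(d)//B3LYP-D3(BJ)/def2-SVP in the gas phase. Set against B3LYP-D3(BJ)/def2-SVP, B3LYP-D3(BJ)/6-31G(d)//B3LYP-D3(BJ)/def2-SVP raises the barrier, counted from the reactant at its lowest located minimum, by 3.5 kcal/mol; both barriers are in electronic energy in the gas phase. For the whole step I read a reaction energy that comes to 15.0 kcal/mol between the separate, relaxed molecules of the two sides, in electronic energy at B3LYP-D3(BJ)/6-31G(d)//B3LYP-D3(BJ)/def2-SVP in the gas phase.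

And with a different functional and a different basis set together? There the step has a barrier of 34.9 kcal/mol above the reactant at its lowest located minimum, in electronic energy at PBE0-D3(BJ)/def2-TZVP//B3LYP-D3(BJ)/def2-SVP in the gas phase. Set against B3LYP-D3(BJ)/def2-SVP, PBE0-D3(BJ)/def2-TZVP//B3LYP-D3(BJ)/def2-SVP raises the barrier, counted from the reactant at its lowest located minimum, by 10.0 kcal/mol; both barriers are in electronic energy in the gas phase. The whole step then carries a reaction energy that comes to 22.2 kcal/mol between the separate, relaxed molecules of the two sides, in electronic energy at PBE0-D3(BJ)/def2-TZVP//B3LYP-D3(BJ)/def2-SVP in the gas phase.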